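Student: In `[CH:8]#[N+:5][CH2-:1].CC(=O)OC[C:3]1=[CH:6]CCC1>>CC(=O)OC[C@@:3]12CCC[C@@H:6]1[CH:8]=[N:5][CH2:1]2`, which bonds have to be made and broken, and what does each side look like?

Tutor: Two bonds have to be made, C8-C6 and C1-C3, while C6-C3 drops to a single bond. As drawn, from left to right, this step is a 1,3-dipolar cycloaddition of a nitrile ylide to an alkene. On the left stand two molecules. The ylide is a chain of three heavy atoms: C8 carries one hydrogen, N5 bears the formal positive charge, and C1 is a methylene end with the formal negative charge. Its partner is a cyclopentene whose double bond runs between C3 and C6. C3 carries a methylene group bearing the acetate ester, and C6 carries one hydrogen. On the right stands one neutral molecule. C8-C6 is a new bond between the hydrogen-bearing end of the ylide and the hydrogen-bearing alkene carbon, and C1-C3 is a new bond between the methylene end and the substituted alkene carbon. The drawing shows no bond broken outright. The atoms C3, C6, C8, N5 and C1 now make a five-membered ring, fused to the carbocycle through C6-C3. This new ring holds an imine: the link between C8 and N5, triple on the left, is double on the right. C3 is now a quaternary carbon, and the product is drawn with a defined configuration at C3 and at C6.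

For both reaction energies the reactant side's energy is taken off the product side's: a difference between the separate, relaxed molecules of the two sides; the geometries, the harmonic frequencies and the energies all come from one level, B3LYP-D3(BJ)/def2-SVP in the gas phase; in this class two molecules become one; each species counts as an ideal gas at 1 atm, 298.15 K. This step has an electronic reaction energy of -71.6 kcal/mol; in free energy it stands at -51.7 kcal/mol: a correction of +19.9 kcal/mol. The entropy term alone comes to +15.1 kcal/mol: the product is one molecule where two moved and turned freely, and that motion is now vibration; zero-point energy and thermal enthalpy make up the other +4.8 kcal/mol of the correction. For the 22,021 computed steps of whatever class in which two molecules become one, the largest with 28 non-hydrogen atoms, +18.1 kcal/mol is the median correction, and from +16.1 kcal/mol to +19.7 kcal/mol lie four in five; a step of an unknown class can go by this: add 18.1 kcal/mol to its electronic reaction energy, give or take 2.0 kcal/mol. That count is mostly of cycloadditions, though, and a whole class of any kind can lie outside its margin, often at about 15 kcal/mol. Within the class, over 262 counted steps, the correction has its median at +19.4 kcal/mol; +18.3 kcal/mol to +20.3 kcal/mol holds four of five; this step lies inside that range. Knowing the class sharpens the estimate: add 19.4 kcal/mol to the electronic reaction energy of a further step to reach the one in free energy, margin 1.1 kcal/mol (how far that range reaches from its median); what the margin covers is the correction's spread, not the error of a reaction energy. Worked on this step, the rule by the count of molecules gives -53.5 kcal/mol; computed: -51.7 kcal/mol; 1.8 kcal/mol apart, inside the count's margin of 2.0 kcal/mol. With the class's median instead, -71.6 kcal/mol plus 19.4 kcal/mol makes -52.2 kcal/mol, 0.5 kcal/mol away from the computed -51.7 kcal/mol, inside the class's margin of 1.1 kcal/mol; the nearer estimate is the class's.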